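One group is swapped on the diene, and nothing else changes: `F[C:3]([CH:2]=[CH2:7])=[CH2:8]` has a fluorine on C3, and `C[C:3]([CH:2]=[CH2:7])=[CH2:8]` has a methyl group on C3. Call them the fluoro member and the methyl member. Both meet the same partner, `O=[N+]([O-])/[CH:6]=[CH:5]/C(F)(F)F`, with its nitro group on C6 and its trifluoromethyl group on C5.

For the fluoro member the reaction as drawn is `F[C:3]([CH:2]=[CH2:7])=[CH2:8].O=[N+]([O-])/[CH:6]=[CH:5]/C(F)(F)F>>O=[N+]([O-])[C@H:6]1[CH2:7][CH:2]=[C:3](F)[CH2:8][C@@H:5]1C(F)(F)F`, and for the methyl member it is `C[C:3]([CH:2]=[CH2:7])=[CH2:8].O=[N+]([O-])/[CH:6]=[CH:5]/C(F)(F)F>>C[C:3]1=[CH:2][CH2:7][C@H:6]([N+](=O)[O-])[C@@H:5](C(F)(F)F)[CH2:8]1`. The two drawings carry the same atom labels. C7-C6 and C8-C5 are the new bonds, and they close a ring of six carbons. C2-C3 rises to a double bond, and C7-C2, C3-C8 and C6-C5 each drop to a single bond. In the product the swapped group is still on C3, now a ring carbon in the new double bond to C2.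

Where does the swap sit relative to all this? C3 takes part in neither new bond. It is joined directly to C8 and, through C2, to C7, so the group stands next to one reacting end of the diene and one atom further from the other.

That leaves some plain questions for anyone choosing between these two dienes. How high is the barrier for each? How long is C8-C5, the new bond beside the change, at the transition state, and how long is C7-C6 at the other end? What charge sits on C8?

Barriers come first. Here the level is ωB97M-V/def2-TZVP//B3LYP-D3(BJ)/def2-SVP in the gas phase, energies are told in electronic energy and a barrier is measured from the separated molecules, save where something else is named. Turning to the pair, going from the methyl member to the fluoro member raises the barrier in electronic energy above the separated molecules at ωB97M-V/def2-TZVP//B3LYP-D3(BJ)/def2-SVP in the gas phase by 2.1 kcal/mol, from 11.1 kcal/mol to 13.2 kcal/mol. For the geometry's own level, the barrier in electronic energy above the separated molecules at B3LYP-D3(BJ)/def2-SVP in the gas phase for the methyl member, 3.1 kcal/mol, is lower than that for the fluoro member, 5.5 kcal/mol.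

Now the transition states. By bond order is meant the Wiberg bond order in the IAO basis, by charge the IAO charge, at B3LYP-D3(BJ)/def2-SVP. On timing, the transition state is early in both members.

The bond beside the change comes next, with the one at the other end read against it. C8-C5 at the transition state of the methyl member, 2.19 Å, is shorter than C7-C6, 2.42 Å. Turning to the fluoro member, C7-C6 at the transition state of the fluoro member, 2.42 Å, is longer than C8-C5, 2.19 Å. Across the pair, the two members are about the same in the C7-C6 distance, the C8-C5 distance, the charge on C7, the charge on C6 and the charge on C5, all at the transition state.

Where does the step end? On that point, the reaction energy in electronic energy between the separate, relaxed molecules of the two sides at ωB97M-V/def2-TZVP//B3LYP-D3(BJ)/def2-SVP in the gas phase for the methyl member, -55.7 kcal/mol, is lower than that for the fluoro member, -54.2 kcal/mol.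

The charge on C8, the carbon joined directly to C3, is still open. At that carbon, the charge on C8 at the transition state of the methyl member, -0.26 e, is more positive than that at the transition state of the fluoro member, -0.31 e.

Does the charge on C8 go along with the barrier in this pair?

In this pair the lower barrier in electronic energy above the separated molecules at ωB97M-V/def2-TZVP//B3LYP-D3(BJ)/def2-SVP in the gas phase goes with the less negative charge on C8 at the transition state.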